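Bonds to make and break in `O(C)CCNC(=O)c1cc2c(cc1)[n+](c(C#N)c([O-])[n+]2[O-:2])[O-].c1c(F)ccc(c1)[CH2:9][Br:7]>>c1([O-])[n+](c2cc(ccc2[n+](c1C#N)[O-])C(=O)NCCOC)[O:2][CH2:9]c1ccc(cc1)F.[Br-:7]`: O2-C9 forms, C9-Br7 breaks. What happens here is a displacement of halide from an alkyl halide by an anion.

Now what sits around these atoms. The substrate has a six-membered ring with two nitrogens, fused to a benzene ring that carries the amide side chain. Each of the two ring nitrogens bears a formal plus charge and an oxygen with a formal minus charge. A further oxygen with a formal minus charge sits on a ring carbon, and the neighbouring ring carbon carries the cyano group. So three oxygens are drawn as anionic. O2 is the one on the nitrogen next to that oxygen-bearing carbon. C9 is a methylene carbon with Br7 and a para-fluorophenyl ring on it. Open questions for me: how long are the two changing bonds at the saddle point, which partner gives electrons, and how high is the barrier?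

Lengths now. The fluorobenzyl bromide has C9-Br7 measuring 1.98 Å at the path's start. The computation finds an O2-C9 separation of 2.04 Å and C9-Br7 at 2.43 Å in the transition state. On the other side stands O2-C9 measuring 1.47 Å at the product end of the path. What angle do the three reacting atoms make? The optimised structure shows O2-C9-Br7 at 168° at the saddle.

A note on bonding: the charges and the Wiberg bond orders are from GFN2-xTB. How much bonding does each of the two carry at the transition state? Here the calculation returns O2-C9 with a bond order of 0.29 at the saddle and C9-Br7 with a bond order of 0.51. Which partner gives electrons? On charge, the substrate has given up charge at the saddle point, and the fluorobenzyl bromide has taken up charge at the transition state.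

Last question, the height. For the energy, the measure is gas-phase free energy (298 K, 1 atm, low modes after Grimme), from the partners' complex, where nothing else is named. Behind both energies and geometries stands a neural network potential named OrbMol v2. The step comes out with a barrier of 14.6 kcal/mol. The path was traced from a single initial conformer. The potential approximates ωB97M-V with def2-TZVPD.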